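`C[C@:7]1(C2CCC2)[CH:9]=[CH:1][CH2:6][S:3]1(=O)=O`

Start with the carbon next to sulfur. C7 carries a methyl group and a cyclobutyl group, and it is bonded to S3, which holds two oxygens. On the other side of S3 sits C6, a plain methylene carbon. Between C7 and C6 run C9 and C1, two carbons with one hydrogen each, joined by the ring's double bond. The drawn ring has five atoms, and C7 is a stereocentre as written. The whole step reads `C[C@:7]1(C2CCC2)[CH:9]=[CH:1][CH2:6][S:3]1(=O)=O>>C/[C:7](C1CCC1)=[CH:9]\[CH:1]=[CH2:6].O=[S:3]=O`. The step drawn here, read from left to right, is a cheletropic loss of sulfur dioxide from a 3-sulfolene to a diene.

Read across the arrow. The C7-S3 bond breaks and the C6-S3 bond breaks, which sets sulfur free with its two oxygens. C7-C9 rises to a double bond, C1-C6 rises to a double bond, and C9-C1 drops to a single bond. The methyl and cyclobutyl groups stay on C7, and C6 ends up as a methylene end. So two bonds break, and the four ring carbons are left as an open chain.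

The saddle point and the minima on both sides were optimised at B3LYP-D3(BJ)/def2-SVP in the gas phase, and every other level here is a single point on those structures. That leaves plain questions. How high is the barrier at each level? How far does the figure shift from one level to another? And how do the two sides of the arrow compare in energy?

What follows is electronic energy at B3LYP-D3(BJ)/def2-SVP in the gas phase wherever nothing else is named, with each barrier counted from the reactant at its lowest located minimum. Take the shifts one level at a time. The first other level is B3LYP/def2-SVP, and at B3LYP-D3(BJ)/def2-SVP, in electronic energy, the D3(BJ) dispersion term moves the barrier, counted from the reactant at its lowest located minimum, by 0.7 kcal/mol, which counts as about the same. The next level is ωB97X-D/def2-SVP. In electronic energy in the gas phase, the change from B3LYP-D3(BJ)/def2-SVP to ωB97X-D/def2-SVP//B3LYP-D3(BJ)/def2-SVP raises the barrier, counted from the reactant at its lowest located minimum, by 9.6 kcal/mol.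

Now the barriers themselves, for pulling sulfur dioxide out of the ring. Keeping the structures of the saddle point and of the minima on both sides as B3LYP-D3(BJ)/def2-SVP gave them, the barrier in electronic energy above the reactant at its lowest located minimum in the gas phase is 20.5 kcal/mol at B3LYP-D3(BJ)/def2-SVP, 19.9 kcal/mol at B3LYP/def2-SVP and 30.1 kcal/mol at ωB97X-D/def2-SVP.

Then the two ends of the step: the ring on one side, the open chain and free sulfur dioxide on the other. The calculation sets a 10.4 kcal/mol reaction energy in electronic energy between the separate, relaxed molecules of the two sides at B3LYP-D3(BJ)/def2-SVP in the gas phase on this step. Next stands a -0.7 kcal/mol reaction energy in electronic energy between the separate, relaxed molecules of the two sides at B3LYP/def2-SVP//B3LYP-D3(BJ)/def2-SVP in the gas phase. The third figure is a 14.5 kcal/mol reaction energy in electronic energy between the separate, relaxed molecules of the two sides at ωB97X-D/def2-SVP//B3LYP-D3(BJ)/def2-SVP in the gas phase.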